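The forecaster thought of the pyridone as a bridge on seeing `c1(-c2ccc(cc2)F)c(n2CCN(Cc2n1)C(C(C)([NH2+:1][C@@:5](C)(Oc1ccccc1)[O-:11])C)=O)NC1CCCCC1.[nH:10]1[c:9](=[O:7])cccc1>>[C@@:5]([NH:1]C(C(N1CCn2c(C1)nc(-c1ccc(F)cc1)c2NC1CCCCC1)=O)(C)C)(Oc1ccccc1)([OH:11])C.[n:10]1cccc[c:9]1[OH:7]`.

The change drawn is a proton relay via 2-pyridone that turns a zwitterionic tetrahedral adduct into the neutral one.

What do the drawn structures say? In the substrate, C5 bears a methyl group, a phenoxy group, N1 and O11. N1 carries a formal positive charge and O11 a formal negative one. In the pyridone, H10 sits on N10 and O7 is doubly bonded to C9. In the products, the former H10 sits on O11, the former H1 sits on O7, and N1 and N10 have each lost a hydrogen. Four bonds change as drawn: O11-H10 and H1-O7 form, N1-H1 and N10-H10 break.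

How high should the barrier be? The forecaster reasoned that neutralizing the two charges around C5 would release a great deal of energy. It thought this release would outweigh the cost of forming the less favourable tautomer. The forecaster pictured a tightly bound reactant minimum with both protons displaced toward their acceptors. It judged that a strongly downhill step should place an early transition state close in energy to that minimum.

How should the two proton transfers compare at the transition state? The forecaster reasoned that O11 would be by far the strongest base present. It thought the hydrogen on N10 fairly acidic. H10 should therefore have moved further than H1 and sit largely on O11. H1 should have the harder job, since O7 should be a weak base until the ring has lost H10. The forecaster expected a forming H1-O7 bond looser than O11-H10.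

What does the calculation say on the energy? The origin of both energies and geometries is OrbMol v2 (a neural network potential). Counting starts at the minimum on the reactant side, with gas-phase electronic energy, unless said otherwise; in that minimum the molecules form one complex. Between the two sides of the step, the calculation shows a reaction energy of -4.1 kcal/mol, between the minima at either end, the products staying together as one complex. The step itself has a 4.5 kcal/mol barrier. The blind guess of 3.0 kcal/mol for the barrier lay 1.5 kcal/mol too low. The barrier belongs to a single initial conformer.

What happens to the two bonds that break? The reactant has N1-H1 at 1.05 Å in the path's first minimum and an N10-H10 distance of 1.05 Å at the reactant end. At the saddle point the picture is different: N10-H10 in the transition state, 1.34 Å, is longer than N1-H1, 1.11 Å.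

How much bonding remains in them there? GFN2-xTB gave the bond orders, of Wiberg's kind. The computed structure has an N1-H1 bond order of 0.68 in the transition state and an N10-H10 bond order of 0.36. Two heavy-atom bonds also take part, with a C5-O11 bond order of 1.15 and an O7-C9 bond order of 1.39.

That leaves the two bonds that form. The bond from H10 to the oxygen of the substrate comes with an O11-H10 bond order of 0.50 and an O11-H10 distance of 1.16 Å at the transition state. The guess of 1.12 Å for O11-H10 ended up 0.04 Å too short.

The bond from H1 to the oxygen of the pyridone comes with an H1-O7 bond order of 0.20 and an H1-O7 distance of 1.48 Å at the saddle. The forecast of 1.35 Å for H1-O7 turned out 0.13 Å too short. The potential was built to copy ωB97M-V/def2-TZVPD. The energy of the saddle point was lowered by three tenths of a kcal/mol, to agree with DFT on like steps.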